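How high is the pass between these two molecules and their ring? I start from the drawing: `CCC[C:1]#[N+:8][S-:2].[CH2:4]=[O:5]>>CCC[C:1]1=[N:8][S:2][CH2:4][O:5]1`. The step drawn here, read from left to right, is a 1,3-dipolar cycloaddition of a nitrile sulfide to a carbonyl group. Partner A is `CCC[C:1]#[N+:8][S-:2]`, which bears C1, S2 and N8, and partner B is `[CH2:4]=[O:5]`, which bears C4 and O5.

I read the atoms. In partner A, C1 carries a propyl chain and is triple-bonded to N8. N8 is bonded to S2. N8 bears a formal plus charge and S2 a formal minus charge. In partner B, C4 carries two hydrogens and is double-bonded to O5. The product on the right is a five-membered ring with a propyl chain on it, and it carries no formal charges.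

Before I count bonds, I fix my terms: by bond order is meant the Wiberg bond order in the IAO basis, by charge the IAO charge, at B3LYP-D3(BJ)/def2-SVP. Now the bookkeeping. Two bonds form: C1-O5 and S2-C4. O5-C4 drops to a single bond. C1-N8 is drawn triple on the left and double on the right. C1 and S2 are the two atoms of partner A that take up new bonds. C4 and O5 are those of partner B.

That leaves me with questions. How far has each new bond come at the saddle point? Where does that point lie between the two ends of the path? Which partner gives electrons? What does it cost to bend each partner into shape? I take them in turn.

Lengths come next. The optimised saddle point has C1-O5 at 2.00 Å and S2-C4 at 2.48 Å at the transition state. In the ring I find C1-O5 measuring 1.37 Å at the product end of the path and S2-C4 measuring 1.87 Å. Now the bond orders. The bond order of C1-O5 at the transition state, 0.28, is smaller than that of S2-C4, 0.42. C1-O5 stands at 26% of its change in bond order at the transition state, and S2-C4 stands at 40% of its change in bond order. On average the two forming bonds stand at 33% of their change in bond order, and I note a synchronicity of 0.79 at the transition state. What of the bonds already there? The saddle point carries a bond order of 2.26 for C1-N8 at the transition state and a bond order of 1.56 for O5-C4. Is there a stop on the way? The path has a single stage. And its position between the two ends? The transition state is early.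

Now the electrons. Partner A has given up 0.19 e of charge at the transition state, and partner B has taken up 0.19 e of charge at the transition state. I compare -0.13 e on S2 at the reactant end of the path with 0.00 e on S2 at the transition state. I also compare 0.14 e on C4 at the reactant end of the path with 0.04 e on C4 at the transition state. And the frontier orbitals? The gap from the HOMO of partner B to the LUMO of partner A at B3LYP-D3(BJ)/def2-SVP, 7.1 eV, is larger than the gap from the HOMO of partner A to the LUMO of partner B at B3LYP-D3(BJ)/def2-SVP, 4.4 eV.

I turn to energies. Unless the sentence names something else, read every energy as electronic energy at ωB97M-V/def2-TZVP on geometries from B3LYP-D3(BJ)/def2-SVP in the gas phase and every barrier as measured from the separated molecules. The cost of bending comes from the two partners. The electronic distortion energy of partner A at B3LYP-D3(BJ)/def2-SVP in the gas phase, 18.2 kcal/mol, is larger than that of partner B, 5.6 kcal/mol. Once bent, the two partners have an electronic interaction energy of -26.2 kcal/mol between the two distorted partners at the transition state at B3LYP-D3(BJ)/def2-SVP in the gas phase.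

So how high is the pass? The calculation gives a barrier of -0.3 kcal/mol above the separated molecules, in electronic energy at ωB97M-V/def2-TZVP//B3LYP-D3(BJ)/def2-SVP in the gas phase. A second count for the same saddle point is a barrier of 8.1 kcal/mol above the complex of the two partners, in electronic energy at ωB97M-V/def2-TZVP//B3LYP-D3(BJ)/def2-SVP in the gas phase. Counted from the separated molecules this barrier is negative: the two first bind to a complex 8.4 kcal/mol below them, and the saddle point still lies below where they started. Where does the step end? The ring closes it with a reaction energy that comes to -44.3 kcal/mol between the separate, relaxed molecules of the two sides, in electronic energy at ωB97M-V/def2-TZVP//B3LYP-D3(BJ)/def2-SVP in the gas phase.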